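A four-membered ring with an ester linkage in it carries every labelled atom in `CC[C@@:5]1(c2ccc(C(C)=O)cc2)[CH2:4][C:3](=O)[O:7]1>>CC[C:5](c1ccc(C(C)=O)cc1)=[CH2:4].O=[C:3]=[O:7]`. The step drawn here, read from left to right, is a loss of carbon dioxide from a beta-lactone ([2+2] cycloreversion to an alkene). The ring runs from C3 to C4, on to C5, on to O7 and back to C3. C3 is the carbonyl carbon of the lactone: it bears an exocyclic oxygen through a double bond and is singly bonded to the ring oxygen O7 and to C4. C4 is a methylene carbon with two hydrogens, and it links C3 to C5. C5 is a quaternary carbon with four different groups: O7, C4, an ethyl group and a phenyl ring, so it is a stereocentre, drawn with one defined configuration. The phenyl ring bears an acetyl group para to C5. The reactant therefore holds two carbonyl groups, one in the lactone and one in the acetyl group, and only the lactone carbonyl has its carbon among the labelled atoms. Two bonds break, and they share no atom: C4-C3, between the methylene carbon and the carbonyl carbon, and C5-O7, between the quaternary carbon and the ring oxygen. No new pair of atoms is joined, and no bond to hydrogen is among those that change. The two other ring bonds are the ones that change order, and one molecule becomes two. C4-C5 rises to a double bond in the alkene, where C5 now bears the ethyl group, the acetyl-substituted phenyl ring and the methylene carbon C4, and is no longer a stereocentre. O7-C3 rises to a double bond in carbon dioxide, where C3 now bears two doubly bonded oxygens. B3LYP-D3(BJ)/def2-SVP for energies, geometries and harmonic frequencies alike, an ideal gas at 298.15 K and 1 atm; in this class one molecule passes through the saddle point, and barriers count from the reactant at its lowest located minimum. The Gibbs free energy of activation is the electronic barrier plus the changes in zero-point energy and thermal enthalpy, plus the entropy term, which is minus the temperature times the change in entropy. A correction of -2.6 kcal/mol leads from 32.9 kcal/mol in electronic energy to 30.3 kcal/mol in free energy. The entropy term alone comes to -0.9 kcal/mol: a single molecule keeps its translation and nearly all its rotation on the way to the saddle point. Over 170 counted reactions of the class: a median of -2.9 kcal/mol, -3.4 kcal/mol to -2.3 kcal/mol for four in five; here it lies inside that range. What to try on a further reaction of the class: take off 2.9 kcal/mol, allow a margin of 0.6 kcal/mol; at least four cases in five stayed inside that. Here: 32.9 kcal/mol less 2.9 kcal/mol leaves 30.0 kcal/mol, against 30.3 kcal/mol computed: 0.3 kcal/mol apart, inside the margin.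

How often such an estimate holds was counted on some computed cases of the class; for further cases it may hold less often.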